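Let us begin with what the forecaster could see, and what it could not. It had the structures, the bonds that change, the level, the medium and the question. It had no number from the calculation, so every figure it gave came from reading the drawing. The step it looked at is this one: `C[CH:9]=[N+:1]=[N-:2].CCO[C:7]1=[CH:3]CCC1>>CCO[C@@:7]12CCC[C@@H:3]1[N:2]=[N:1][C@H:9]2C`. As drawn, from left to right, this step is a 1,3-dipolar cycloaddition of a diazo compound to an alkene. Partner A is `C[CH:9]=[N+:1]=[N-:2]`, which bears N1, N2 and C9, and partner B is `CCO[C:7]1=[CH:3]CCC1`, which bears C3 and C7.

Now read the labels with me, as you would at the board. C9 carries a methyl group and one hydrogen. N2 is the terminal nitrogen and N1 the central one. C7 bears the ethoxy group and is double-bonded to C3, and both atoms sit in a five-membered ring. What has to happen? Two new bonds must form, C9-C7 and N2-C3. C7-C3 drops to a single bond, and so does C9-N1. A new ring of five atoms closes: C9, C7, C3, N2 and N1.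

What would you make of that with no computer at hand? The forecaster reasoned that C9 would be the nucleophilic end of the dipole and N2 the electrophilic end. It reasoned that the ethoxy group would push electron density onto C3 and leave C7 able to accept density. Both partners were expected to be electron-rich overall, so the frontier orbital gap should not be small. The forecaster argued that C9-C7 would form between two heavily substituted atoms, while it thought N2 and C3 would meet with little hindrance. N2-C3 was expected to be clearly the shorter forming bond at the transition state, and C9-C7 was expected to stay the longer one. The forecaster pictured a transition state in the middle of the path. The forecaster inferred its barrier from the mismatched pairing and the cost at C7.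

Now turn to the calculation. How many stages are there? The path runs in one stage. So what does the saddle point look like? Start with the contact between the two carbons: the optimised structure has C9-C7 at 2.25 Å at the transition state. The forecast of 2.45 Å for C9-C7 was 0.20 Å too long. Now take the contact between nitrogen and carbon, where the same structure has N2-C3 at 2.25 Å. As for that second contact, the forecast of 2.20 Å for N2-C3 was 0.05 Å too short, which counts as a hit. For scale, you can set beside these C9-C7 at 1.56 Å at the product end of the path and N2-C3 at 1.48 Å.

Lengths are one measure and bonding is another, and for bonding charges are IAO charges and bond orders are Wiberg bond orders in the IAO basis, at B3LYP-D3(BJ)/def2-SVP. How far have the bonds come? The calculation finds C9-C7 with a bond order of 0.34 at the transition state and N2-C3 with a bond order of 0.32. The existing bonds of the partners come next, with C7-C3 with a bond order of 1.45, C9-N1 with a bond order of 1.25 and N1-N2 with a bond order of 2.25. Put as a share of the whole path, C9-C7 stands at 36% of its change in bond order, and N2-C3 stands at 32% of its change in bond order. The two forming bonds have made 34% of their change in bond order on average, with a synchronicity of 0.94 at the transition state. On the look of the transition state, the blind forecast that the transition state would be central does not hold: the transition state is early.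

Has charge moved between the partners by that point? Partner A has given up 0.04 e of charge at the transition state, and partner B has taken up 0.04 e of charge at the transition state. Which pair of orbitals lies closer? The gap from the HOMO of partner A to the LUMO of partner B at B3LYP-D3(BJ)/def2-SVP, 6.8 eV, is larger than the gap from the HOMO of partner B to the LUMO of partner A at B3LYP-D3(BJ)/def2-SVP, 4.5 eV.

That brings you to the energies. Unless something else is named, an energy here is a free energy (harmonic, 1 M) at ωB97X-D/def2-TZVP on geometries from B3LYP-D3(BJ)/def2-SVP in the gas phase and a barrier is counted from the complex of the two partners. What does it cost to bring each partner into its shape at the saddle point? The electronic distortion energy of partner A at B3LYP-D3(BJ)/def2-SVP in the gas phase, 21.8 kcal/mol, is larger than that of partner B, 11.4 kcal/mol. Against that cost stands an electronic interaction energy of -17.3 kcal/mol between the two distorted partners at the transition state at B3LYP-D3(BJ)/def2-SVP in the gas phase. And the step as a whole? The calculation puts it at a reaction energy that comes to -20.5 kcal/mol between the minima at the two ends of the path, in free energy (harmonic, 1 M) at ωB97X-D/def2-TZVP//B3LYP-D3(BJ)/def2-SVP in the gas phase.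

How high is the pass itself? Take electronic energy to begin with, where you get a barrier that comes to 15.8 kcal/mol above the separated molecules, in electronic energy at B3LYP-D3(BJ)/def2-SVP in the gas phase. The figure to carry away is a barrier that comes to 30.0 kcal/mol above the complex of the two partners, in free energy (harmonic, 1 M) at ωB97X-D/def2-TZVP//B3LYP-D3(BJ)/def2-SVP in the gas phase. The blind forecast of 25.0 kcal/mol for the barrier in free energy (harmonic, 1 M) above the complex of the two partners at ωB97X-D/def2-TZVP//B3LYP-D3(BJ)/def2-SVP in the gas phase was 5.0 kcal/mol too low.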